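`c1[cH:9][c:10](-[c:14]2[c:16](ncn[cH:15]2)N2CCC(c3[nH]cnc3C)CC2)[c:11](cc1)[CH3:12]`
`Clc1c[c:23](-[c:24]2nc([n:20][n:18]2-[c:17]2[c:21](cnc[cH:19]2)C)C(C)C)c[nH]c1=O`

A fused bicycle, in which an imidazole ring shares an edge with a pyridine ring, carries a benzene ring directly on its pyridine half: `[C@H](n1c2[c:7]([n:6]c1CC)[c:5](-[c:1]1[cH:4]cc(Cl)c[c:2]1C)[n:8]cc2)(CC)C1CC1`, compound P. The imidazole carbon between the ring nitrogens holds an ethyl group, and the adjoining nitrogen holds a carbon that bears an ethyl group and a cyclopropyl ring. The benzene ring has a chlorine atom opposite the joint. The energies and geometries were obtained with OrbMol v2, which is a neural network potential. Each case is read in the same order: the atoms flanking the joint come first, and then the pairs they form as the rings go past each other. Around C5-C1 of compound P, C7 belongs to a fused ring, N8 is bare, C2 bears a methyl group and C4 bears a hydrogen. In the flat form of compound P C7 lines up with C4, and N8 with C2.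

The next molecule is built on a pyrimidine ring. The nitrogen of a piperidine ring attaches to this ring, the far carbon of the piperidine holds a methyl-bearing imidazole ring, and C14 of the pyrimidine holds a benzene ring: `c1[cH:9][c:10](-[c:14]2[c:16](ncn[cH:15]2)N2CCC(c3[nH]cnc3C)CC2)[c:11](cc1)[CH3:12]`, compound Q. Next to the axis of compound Q, C16 bears a nitrogen substituent, C15 bears a hydrogen, C11 bears a methyl group and C9 bears a hydrogen. In the flat form of compound Q C11 lines up with C15, and C9 with C16.

The last molecule is centred on a triazole ring. One of its carbons holds an isopropyl group, C24 holds a pyridinone ring with a chlorine atom beside its carbonyl group, and N18 holds a pyridine ring through C17, with the pyridine nitrogen opposite the joint: `Clc1c[c:23](-[c:24]2nc([n:20][n:18]2-[c:17]2[c:21](cnc[cH:19]2)C)C(C)C)c[nH]c1=O`, compound R. Next to the axis of compound R, C21 bears a methyl group, C19 bears a hydrogen, C24 bears an aryl ring and N20 is bare. Going through the plane brings C24 of compound R past C19 and N20 past C21.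

The step, each time, is the passage of two linked aromatic rings through one plane. The path of each molecule is followed through its torsion at the named points. The twist about C5-C1 of compound P moves from about 45° through 0° in the transition state to about 45°. The twist of one ring against the other of compound Q moves from about 65° through 10° in the transition structure to about 70°. The twist of one ring against the other of compound R reads 5° in the transition structure, against about 60° in the form it leaves and about 60° in the form it reaches. A turn about C24-C23 of compound R comes with the motion.

The molecules differ in more than the groups next to the axis. How do the barriers of these molecules rank? The scale is gas-phase electronic energy, from the first minimum. The profiles give a 2.9 kcal/mol barrier for compound P and a barrier of 8.4 kcal/mol for compound R. The pyrimidine case adds a climb of 16.1 kcal/mol to the saddle point for compound Q. Each barrier comes from one starting conformer only. The contacts along the passing edges can now be set beside these energies. At the saddle point, where C7 of compound P meets C4, N6···H4 is down to 2.09 Å. On the edge where C11 of compound Q faces C15, the closest contact at the saddle point is H12···H15 at 1.96 Å. Where C24 of compound R passes C19, C23···H19 closes to 2.31 Å in the transition state. The barriers rise in the order compound P, compound R, compound Q.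

Start and end of each path carry the same drawing, with every bond kept, and the energies of the end points complete each profile. The end minus the start of compound P is 0.0 kcal/mol, too little to call one the lower. The end of compound Q lies at 0.5 kcal/mol against the start, which counts as level. The end minus the start of compound R comes to 0.3 kcal/mol, and the two count as level. The potential imitates ωB97M-V with def2-TZVPD. All the figures given here belong to the paths drawn here. Each molecule has a single located saddle point here, and more may exist.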